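Student: How high is the barrier when `[H]/N=[C:2](\[N:5](N)N)[N:1](C)[C:7](=C)N` splits into `CN=C=N` and `C=C(N)N(N)N`, and what does the transition state look like?

Tutor: Let us begin where a forecaster began who saw only the drawn structures and no number. The forecaster pictured a shift of the carbon C7 from one nitrogen to another, coupled to the falling apart of the core around C2. The forecaster reasoned that a carbon passing between two nitrogens through so small a ring should pay for it in energy. It reasoned that several features would soften this cost. The amino group and the double bond on C7 were expected to stabilise whatever partial cationic or radical-like character C7 might take on during the passage, mistakenly in the case of the double bond, since C7 is vinylic, not allylic. The forecaster thought that N5 with its two amino groups would be a good nucleophile toward C7, and that its link to C2 would be weak and ready to go. The forecaster argued that the release of two stable molecules should bring the barrier down further. On the geometry, the forecaster assumed that the two bonds to C7 would be of like strength, so it expected the transition state to be central. The departing bond to C7 was expected to be stretched beyond a normal single bond, and the arriving one was expected to be a little longer still.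

Before the numbers, read the structures yourself. Here is the labelled reaction: `[H]/N=[C:2](\[N:5](N)N)[N:1](C)[C:7](=C)N>>C[N:1]=[C:2]=N.C=[C:7](N)[N:5](N)N`. In the reactant, C2 carries the imine nitrogen, N5 and N1, and N1 carries a methyl group and C7. Going to the products, N5-C7 forms, N1-C7 breaks and N5-C2 breaks. The four atoms N1, C2, N5 and C7 make up a ring of four atoms at the transition state.

Now the geometry, one bond at a time. The bond that is given up starts from an N1-C7 distance of 1.40 Å at the reactant end of the path, and the optimised saddle point has an N1-C7 distance of 2.03 Å at the transition state. The forecast of 1.95 Å for N1-C7 was 0.08 Å too short, which counts as a hit. For the new bond to the hydrazine-type nitrogen, the same structure has an N5-C7 distance of 1.75 Å, on the way to an N5-C7 distance of 1.41 Å at the product end of the path. About that distance, the blind forecast of 2.05 Å for N5-C7 at the transition state was 0.30 Å too long. The third bond is the link between N5 and the core carbon, with an N5-C2 distance of 1.41 Å at the reactant end of the path and an N5-C2 distance of 1.53 Å at the transition state.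

How far has each bond come in terms of bonding? A word on the measure: bond orders are Wiberg bond orders in the IAO basis and charges are IAO charges, at B3LYP-D3(BJ)/def2-SVP. By this measure, N1-C7 has made 69% of its change in bond order at the transition state, and N5-C7 has made 56% of its change in bond order. For the link to the core, N5-C2 has made 25% of its change in bond order. The calculation also finds N1-C2 with a bond order of 1.43, which is the bond that ends up in the cumulene product. On average the three forming and breaking bonds stand at 50% of their change in bond order at the transition state. That brings us to the position of the saddle point along the path: the blind forecast that the transition state would be central holds: this is a central transition state.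

The motion across the saddle point has a single imaginary frequency of 458i cm-1. Within that mode, N1-C7 makes up 49% of the stretching of the three forming and breaking bonds in the imaginary mode, and N5-C7 makes up 45% of the stretching of the three forming and breaking bonds in the imaginary mode.

Finally your question about the height. For the energies, the level is ωB97M-V/def2-TZVP//B3LYP-D3(BJ)/def2-SVP in the gas phase and the energies are given in electronic energy, unless something else is named; a barrier is counted from the minimum at the reactant end of the path. The two ends of the path are separated by a 15.0 kcal/mol reaction energy in electronic energy between the minima at the two ends of the path at ωB97M-V/def2-TZVP//B3LYP-D3(BJ)/def2-SVP in the gas phase. The climb to the four-membered saddle point is a barrier in electronic energy above the minimum at the reactant end of the path at ωB97M-V/def2-TZVP//B3LYP-D3(BJ)/def2-SVP in the gas phase that comes to 64.2 kcal/mol. The blind forecast of 42.0 kcal/mol for the barrier in electronic energy above the minimum at the reactant end of the path at ωB97M-V/def2-TZVP//B3LYP-D3(BJ)/def2-SVP in the gas phase was 22.2 kcal/mol too low.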